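At the reactant end of the path lies `C[BH-:7](C)[N+:1](C1CC1)=[CH2:6]`, with every bond as drawn. Boron B7 carries two methyl groups, the hydrogen H7 and the nitrogen N1, four neighbours in all, and bears a formal negative charge. Nitrogen N1 carries a cyclopropyl group, a three-membered ring, and is joined to the methylene carbon C6 by a double bond; it bears a formal positive charge. B7 and C6 are both bonded to N1, so the atom that loses H7 and the atom that takes it up are neighbours of the same nitrogen. The reaction as drawn is `C[BH-:7](C)[N+:1](C1CC1)=[CH2:6]>>C[B:7](C)[N:1](C1CC1)[CH3:6]`. The step drawn here, read from left to right, is a hydride shift from boron to carbon in the Lewis adduct of a borane and an imine. The step starts from the Lewis adduct of the borane and the imine, and the B-N bond stays; the saddle point and the path are computed here for that adduct alone, in the gas phase.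

Comparing the two sides, H7-C6 forms and B7-H7 breaks. C6-N1 drops to a single bond, and C6 becomes part of a methyl group on N1. C6 carries two hydrogens on the left and three on the right. On the right, B7 has three neighbours, N1 has three single bonds, and neither atom bears a formal charge. The B7-N1 bond is drawn single on both sides, and the cyclopropyl ring is drawn alike on both sides.

To follow the path, two conventions are needed. Throughout, energies are given in electronic energy at B3LYP-D3(BJ)/def2-SVP in the gas phase and a barrier is counted from the minimum at the reactant end of the path, unless something else is named. Further, the bond orders are of Wiberg's kind, in the IAO basis and the charges are IAO charges. The atom to watch is H7, between B7 and C6, with B7-H7 and H7-C6 as its two bonds. At 4% of the stretch of the path in which the bonds change, the electronic energy at B3LYP-D3(BJ)/def2-SVP in the gas phase is 25.9 kcal/mol above the minimum at the reactant end of the path, with H7-C6 at 2.13 Å (bond order 0.04), B7-H7 at 1.25 Å (0.87). Where does the transition state lie? The transition state lies at 24% of the stretch of the path in which the bonds change. How high is that saddle point? The climb comes out as a barrier that comes to 27.4 kcal/mol above the minimum at the reactant end of the path, in electronic energy at B3LYP-D3(BJ)/def2-SVP in the gas phase. A second level of theory, on the same geometry, gives a barrier that comes to 26.7 kcal/mol above the minimum at the reactant end of the path, in electronic energy at ωB97M-V/def2-TZVP//B3LYP-D3(BJ)/def2-SVP in the gas phase. Is the transition state early or late? Early or late is judged here by the bond orders: on average the two forming and breaking bonds have come 16% of their way at the transition state (early under 40%, late over 60%), which makes it early; the place on the way, in per cent of the stretch, is a second measure. The path runs in one stage.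

The next place to read B7-H7 and H7-C6 lies past the saddle point. At 50% of the stretch of the path in which the bonds change, the electronic energy at B3LYP-D3(BJ)/def2-SVP in the gas phase is 22.2 kcal/mol above the minimum at the reactant end of the path, with H7-C6 at 1.46 Å (bond order 0.40), B7-H7 at 1.38 Å (0.45). The point at 50% of that stretch is not the path's end: its energy stands 58.9 kcal/mol above the minimum at the product end of the path. The step has a reaction energy of -36.7 kcal/mol between the minima at the two ends of the path, in electronic energy at B3LYP-D3(BJ)/def2-SVP in the gas phase.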